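`C/[CH:2]=[C:7](\C(F)(F)F)[O:9][B:8](C)C.C[CH:5]=[O:4]`

The bonds at issue are C2-C5, B8-O4 and O9-B8, in the reaction `C/[CH:2]=[C:7](\C(F)(F)F)[O:9][B:8](C)C.C[CH:5]=[O:4]>>C[C@H:2]([C:7](C(F)(F)F)=[O:9])[C@H:5](C)[O:4][B:8](C)C`. The step drawn here, read from left to right, is an aldol addition of a boron enolate to an aldehyde over a ring of six in which boron passes from the enolate's oxygen to the aldehyde's. On the left stand two molecules. The enolate has a double bond between C2 and C7. C2 bears a methyl group and a hydrogen, while C7 bears the trifluoromethyl group and O9. O9 is bonded to B8, and B8 carries two methyl groups. The partner is acetaldehyde, in which C5 bears a methyl group and a hydrogen and is double-bonded to O4. On the right stands one open-chain molecule, a trifluoromethyl ketone with a boron-bearing oxygen on its carbon chain. New on this side are C2-C5, which joins the two carbon skeletons, and B8-O4, which puts the boron with its two methyl groups on the former aldehyde oxygen. O9-B8 is gone. C7-O9 rises to a double bond, which makes C7 the ketone's carbonyl carbon. C2-C7 drops to a single bond, and O4-C5 drops to a single bond as well. C2 and C5 are stereocentres in the product, each drawn with a defined configuration. The comparison is of electronic energies in the gas phase; each reaction energy is taken between the separate, relaxed molecules of the two sides; the two levels differ in how the energy is computed, not in the structures: the geometries are those of B3LYP-D3(BJ)/def2-SVP. From B3LYP-D3(BJ)/def2-SVP to B3LYP-D3(BJ)/def2-TZVP this step's reaction energy goes from -26.3 kcal/mol to -22.4 kcal/mol: the reaction energy shifts by +3.9 kcal/mol. Over 54 counted steps of this class, the same change of level shifts the reaction energy by +4.9 kcal/mol in the median, by +3.9 kcal/mol to +5.6 kcal/mol in eight of ten; this step, one of those counted, lies at the lower end of that span. For a further step of this class, add 4.9 kcal/mol to its reaction energy at B3LYP-D3(BJ)/def2-SVP to estimate the one at B3LYP-D3(BJ)/def2-TZVP, allowing 1.0 kcal/mol (how far that span reaches from its median); it is the shift's spread that the margin measures: how near either level comes to the true value is another matter. For this step the rule yields -26.3 kcal/mol plus 4.9 kcal/mol, that is -21.4 kcal/mol; at B3LYP-D3(BJ)/def2-TZVP the calculation gives -22.4 kcal/mol; the difference, 1.0 kcal/mol, is inside the margin.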